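What sits at the reacting atoms? You can read it off the drawing: `COc1cccc(/[N:6]=[CH:3]/[CH:9]=[CH:7]\[CH3:5])c1>>COc1cccc([NH:6]/[CH:3]=[CH:9]\[CH:7]=[CH2:5])c1`. On the left, N6 carries a meta-methoxyphenyl ring and a double bond to C3. C3 bears one hydrogen and is joined to C9, C9 is double-bonded to C7, and C7, with one hydrogen of its own, carries C5. As drawn, from left to right, this step is a [1,5] sigmatropic shift of hydrogen from a methyl group, cis to the imine carbon and facing the lone pair of nitrogen, to the nitrogen of a 1-azadiene, giving a dienamine. Which atom gives up the hydrogen? C5 does: H5-C5 breaks and H5-N6 forms. Count the chain between those two atoms and you find five atoms, four carbons and the nitrogen. What happens to the bonds along it? C3-N6 drops to a single bond, C9-C3 rises to a double bond, C7-C9 drops to a single bond and C5-C7 rises to a double bond. What is new in the product? N6 now bears the former H5 beside the aryl ring and C3, and C5, left with two hydrogens, is a methylene end.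

Electronic energies in the gas phase, barriers from the reactant at its lowest located minimum; both levels on geometries from B3LYP-D3(BJ)/def2-SVP. From M06-2X/def2-TZVP to ωB97M-V/def2-TZVP this step's barrier goes from 30.2 kcal/mol to 30.7 kcal/mol: by +0.5 kcal/mol. The median move among 193 steps of its class computed alike is +0.5 kcal/mol; eight of ten of those steps lie between +0.2 kcal/mol and +0.8 kcal/mol: this step lies inside that span. The barrier at ωB97M-V/def2-TZVP of a next step computed alike is estimated by its barrier at M06-2X/def2-TZVP with the class's median added, give or take 0.3 kcal/mol: eight of ten or more of the steps counted came within the allowance. Left as it stands, this step's 30.2 kcal/mol at M06-2X/def2-TZVP lies 0.5 kcal/mol from its barrier at ωB97M-V/def2-TZVP; counting the median in, the sum is 30.7 kcal/mol, the distance 0.0 kcal/mol: within the allowance. This step is one of the 193 steps counted.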